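Start with what the forecaster had in front of it: the structures, the bonds that change, the level, the medium and the questions to answer. What it never saw was a single number from the calculation. So put yourself in that seat and look at the step as drawn: `C=C/[CH:3]=[N+:4](/C)[CH2-:8].C1CC1[C:5]#[CH:2]>>C=C[C@H:3]1[N:4](C)[CH2:8][C:5](C2CC2)=[CH:2]1`.

The step drawn here, read from left to right, is a 1,3-dipolar cycloaddition of an azomethine ylide to an alkyne.

Partner A is `C=C/[CH:3]=[N+:4](\[CH2-:8])C`, which bears C3, N4 and C8, and partner B is `[CH:2]#[C:5]C1CC1`, which bears C2 and C5.

What can you read off the drawing? In partner A, C3 carries the vinyl group and is double-bonded to N4. N4 carries the methyl group and the positive charge, and C8 is a methylene end with the negative charge. In partner B, C2 is the terminal carbon of the alkyne, with its hydrogen, and C5 carries the cyclopropyl ring. C3-C2 forms and C8-C5 forms, so a five-membered ring closes through C3, N4, C8, C5 and C2. In the drawn product, C3-N4 is a single bond and C2-C5 is a double bond.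

What barrier would you expect from structures alone? The forecaster judged partner A to be strongly electron-rich. It reasoned that the cyclopropyl group on partner B was only a weak donor. The forecaster expected a wider frontier-orbital gap than an ester-bearing alkyne would give. It also thought the vinyl group would delocalize partner A and make it somewhat less reactive. The forecaster expected a barrier noticeably above those of activated alkynes, yet one that should still be accessible.

And the two forming bonds? The forecaster reasoned that C8 was the more carbanionic end of partner A. It thought the vinyl group on C3 would hinder that end. It argued that the cyclopropyl group could stabilize positive character on C5. The forecaster expected C8-C5 to be somewhat shorter than C3-C2, and it expected both distances to be long. The forecaster concluded from those long distances that the transition state would be early.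

Now to the calculation. Energies are given in electronic energy with zero-point energy at ωB97M-V/def2-TZVP//B3LYP-D3(BJ)/def2-SVP in the gas phase and a barrier is counted from the complex of the two partners, unless something else is named.

How high is the climb? The calculation gives a barrier of 7.9 kcal/mol at ωB97M-V/def2-TZVP//B3LYP-D3(BJ)/def2-SVP in the gas phase, in electronic energy with zero-point energy, above the complex of the two partners. The blind forecast of 15.0 kcal/mol for the barrier in electronic energy with zero-point energy above the complex of the two partners at ωB97M-V/def2-TZVP//B3LYP-D3(BJ)/def2-SVP in the gas phase came out 7.1 kcal/mol too high.

What does it cost to bend the two partners into shape? Here the electronic distortion energy of partner A at B3LYP-D3(BJ)/def2-SVP in the gas phase, 6.7 kcal/mol, is smaller than that of partner B, 7.8 kcal/mol. Opposite that cost stands an electronic interaction energy of -13.4 kcal/mol between the two distorted partners at the transition state at B3LYP-D3(BJ)/def2-SVP in the gas phase.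

And what does the whole step deliver? It comes with a -72.8 kcal/mol reaction energy at ωB97M-V/def2-TZVP//B3LYP-D3(BJ)/def2-SVP in the gas phase, in electronic energy with zero-point energy, between the minima at the two ends of the path.

Let us turn to the geometry of the saddle point. Charges are IAO charges and bond orders are Wiberg bond orders in the IAO basis, at B3LYP-D3(BJ)/def2-SVP.

Take the bond to the vinyl-bearing carbon. In the optimised structure you find a C3-C2 distance of 2.50 Å at the transition state. The forecast of 2.32 Å for C3-C2 came out 0.18 Å too short.

Now the bond to the cyclopropyl-bearing carbon, where the structure has a C8-C5 distance of 2.36 Å. The forecast of 2.22 Å for C8-C5 came out 0.14 Å too short, which counts as a hit.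

Set the two side by side, and C8-C5 at the transition state, 2.36 Å, is shorter than C3-C2, 2.50 Å. For scale, take a C3-C2 distance of 1.51 Å at the product end of the path and a C8-C5 distance of 1.51 Å.

How far have the bonds come? Among the old bonds, the calculation has C3-N4 with a bond order of 1.28 at the transition state, C2-C5 with a bond order of 2.58 and N4-C8 with a bond order of 1.33. For the new bonds, the bond order of C3-C2 at the transition state, 0.20, and that of C8-C5, 0.25, are about the same. Measured as progress, C3-C2 stands at 20% of its change in bond order at the transition state, and C8-C5 stands at 24% of its change in bond order. On average the two forming bonds stand at 22% of their change in bond order.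

What about charge passing between the partners? Here partner A has given up 0.12 e of charge at the transition state, and partner B has taken up 0.12 e of charge at the transition state.

How do the two new bonds compare? At the transition state, C8-C5 and C3-C2 are about equally far along, with a synchronicity of 0.89 at the transition state. Along the path the bonds change in one stage.

Finally, the position of the saddle point: the blind forecast that the transition state would be early holds: the saddle point is early.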